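How far is the barrier of this step corrected, and what margin do I keep on a further step?

Let us start with the drawing and the groups on its reacting atoms: `CO[C:2]([O:5][CH2:7][C:3](c1ccc([N+](=O)[O-])cc1)=[CH2:4])=[S:6]>>CO[C:2](=[O:5])[S:6][CH2:4][C:3](c1ccc([N+](=O)[O-])cc1)=[CH2:7]`.

The step drawn here, read from left to right, is a concerted [3,3] rearrangement of an O-allylic thiono compound to the S-allylic thiolo compound.

The reactant is a thionocarbonate ester. Its central carbon, C2, carries a methoxy group, a double bond to the sulfur S6 and a single bond to the oxygen O5. O5 is bonded to the methylene carbon C7, and C7 is bonded to C3. C3 bears a para-nitrophenyl group and has a double bond to the terminal methylene carbon C4. Read along the chain, S6, C2, O5, C7, C3 and C4 stand in a row, with S6 and C4 at its two ends.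

Now take the bonds that change. S6-C4 forms and O5-C7 breaks. In the same step, C2-O5 rises to a double bond and S6-C2 drops to a single bond, while C7-C3 rises to a double bond and C3-C4 drops to a single bond. At the saddle point these six reacting atoms form a ring, and its shape is a chair.

The product is a thiocarbonate. New in it are the carbonyl group at C2, whose carbon now holds the methoxy group and S6, and the S6-C4 bond, which makes C4 a methylene carbon between sulfur and C3. C7 is the new terminal methylene carbon, doubly bonded to C3.

Both barriers count from the reactant at its lowest located minimum, at B3LYP-D3(BJ)/def2-SVP, with geometries and harmonic frequencies of that level, as an ideal gas at 298.15 K and 1 atm; in this class one molecule passes through the saddle point.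

To reach a free energy of activation the electronic barrier is corrected for zero-point energy, for thermal enthalpy and, through minus the temperature times its change, for entropy.

-1.2 kcal/mol: that is the correction of this step, whose barrier is 26.3 kcal/mol in electronic energy and 25.1 kcal/mol in free energy.

Over 236 counted steps of the class: a median correction of -0.9 kcal/mol, -1.6 kcal/mol to -0.1 kcal/mol for four in five; this step's correction lies inside that range.

A margin of 0.8 kcal/mol around the electronic barrier less 0.9 kcal/mol took in at least four in five of these steps: keep it for a further step.

Checked on this step itself: 25.4 kcal/mol from the rule, 25.1 kcal/mol from the calculation, a distance of 0.3 kcal/mol, inside the margin.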